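Question: for `C[C:3]#[N+:9][C-:4](C(F)(F)F)[C:2](C)=[O:6]>>C[c:3]1[n:9][c:4](C(F)(F)F)[c:2](C)[o:6]1`, which bonds change and how high is the barrier?

The one bond to be made is C3-O6, and no bond breaks outright: the other three changes are changes of bond order. C2-O6, the carbonyl double bond of the acetyl group, drops to a single bond. C4-C2, a single bond as drawn in the reactant, rises to a double bond. C3-N9, drawn as a triple bond in the reactant, drops to a double bond in a Kekulé drawing of the product.

The reactant is a nitrile ylide. C3 carries a methyl group and is joined to N9, which bears the formal plus charge. N9 is joined to C4, which bears the formal minus charge. C4 carries the trifluoromethyl group and the acetyl group, whose carbon is C2 and whose oxygen is O6. The chain C3, N9, C4, C2, O6 has C3 and O6 as its ends, so joining them closes a five-membered ring.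

The product is an oxazole: O6 stands between C2 and C3, N9 stands between C3 and C4, and C4 is joined to C2. In curved arrows, the lone pair on C4 goes into C4-C2, one pair of C2-O6 shifts onto O6, a pair on O6 goes into C3-O6, and one pair of C3-N9 shifts onto N9, which ends both formal charges. All four changes belong to the same step.

What remains is the height of the barrier for this ring closure.

Each number in a solvent rests on single points at the gas-phase geometries, in electronic energy at B3LYP-D3(BJ)/def2-SVP, and is set against the gas phase; the barrier is counted from the minimum at the reactant end of the path; up to 0.5 kcal/mol counts as about the same. The calculation gives a barrier of 1.2 kcal/mol in the gas phase for this ring closure. C3 keeps its methyl group in this step, and C4 keeps its trifluoromethyl group. The conductor-like model raises the barrier by 0.6 kcal/mol in acetonitrile and raises it by 0.3 kcal/mol in toluene: the second counts as about the same as in the gas phase. C2 keeps its methyl group. SMD raises the barrier by 0.6 kcal/mol in acetonitrile and raises it by 0.7 kcal/mol in toluene. The conductor-like model and SMD lie within 0.5 kcal/mol of each other in the barrier, for each solvent. By charge is meant the IAO charge. The labelled atoms are the nitrile carbon C3, the nitrogen N9, the ylide carbon C4, the acetyl carbon C2 and the acetyl oxygen O6: C3-O6 forms, C4-C2 rises to a double bond, C3-N9 drops to a double bond and C2-O6 drops to a single bond. The labelled atoms bear about as much charge, whatever its sign, at the transition state as at the reactant end of the path. Take 100 steps computed alike whose labelled atoms bear about as much charge, signs aside, at the transition state: acetonitrile in the conductor-like model lowers the barrier in 46 of them, leaves it about the same in 36 and raises it in 18; this step is among the 18 with the higher barrier; in SMD acetonitrile raises this step's barrier.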